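`CCOc1cccc([C:3]#[N+:7][S-:2])c1.[CH:5]#[CH:8]`

Let's start with the bonds you have to make, C3-C5 and S2-C8, in this reaction: `CCOc1cccc([C:3]#[N+:7][S-:2])c1.[CH:5]#[CH:8]>>CCOc1cccc(-[c:3]2[n:7][s:2][cH:8][cH:5]2)c1`. As drawn, from left to right, this step is a 1,3-dipolar cycloaddition of a nitrile sulfide to an alkyne.

Now read the drawing with me, atom by atom. In the left-hand partner, C3 carries the benzene ring with its ethoxy group, and C3 is joined to N7 by a triple bond. N7 has a formal plus charge. It is bonded to S2, which has a formal minus charge. In the other partner, C5 and C8 are joined by a triple bond, and each of them carries one hydrogen. Those hydrogens stay where they are.

As drawn, you have nothing to break outright. C3-N7 is drawn as a triple bond on the left and as a ring bond on the right, and C5-C8 likewise. The new bonds tie C3 to C5 and S2 to C8. The atoms C3, N7 and S2 supply one part of the ring, and C5 and C8 supply the other. Now count the atoms of the ring in the product: you get five, among them one sulfur and one nitrogen, and the benzene ring hangs on it as a substituent.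

That is all you can read off the structures. Heights and positions along the path come from the calculation. For what comes, energies are given in electronic energy at B3LYP-D3(BJ)/def2-SVP in the gas phase, unless something else is named, and a barrier is counted from the complex of the two partners. Likewise, the bond orders are of Wiberg's kind, in the IAO basis and the charges are IAO charges.

Where does the transition state lie? In the calculation, the transition state lies at 22% of the stretch of the path in which the bonds change. Judged by how far the bond changes have come, the transition state is early. The path runs in one stage.

How high is the barrier? The calculation gives a barrier in electronic energy above the complex of the two partners at B3LYP-D3(BJ)/def2-SVP in the gas phase that comes to 12.5 kcal/mol. Right beside it stands a barrier in electronic energy above the complex of the two partners at ωB97M-V/def2-TZVP//B3LYP-D3(BJ)/def2-SVP in the gas phase that comes to 15.0 kcal/mol.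

What do the lengths of C3-C5 and S2-C8 look like along the path? Look at these two bonds in the calculation: at 25% of the stretch of the path in which the bonds change the electronic energy at B3LYP-D3(BJ)/def2-SVP in the gas phase is 12.3 kcal/mol above the complex of the two partners, with C3-C5 at 2.22 Å (bond order 0.29), S2-C8 at 2.74 Å (0.26).

And on the far side of the barrier, with C3 and C5, S2 and C8 still in view? There you find that at 75% of that stretch the energy is -39.2 kcal/mol, with C3-C5 at 1.54 Å (bond order 1.06), S2-C8 at 2.24 Å (0.91). At 75% of that stretch the path is not yet at its end: the energy there lies 37.4 kcal/mol above the minimum at the product end of the path. The step as a whole comes out with a -76.6 kcal/mol reaction energy in electronic energy between the minima at the two ends of the path at B3LYP-D3(BJ)/def2-SVP in the gas phase.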